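What the forecaster could see were the structures and the bonds that change; what it could not see was any number from the calculation. The reaction as drawn is `C1(=O)N(C[c:2]2[cH:7][c:8]3-c(cc[nH][cH:3]3)n2)CCN(C1)S(=O)(c1cc2ncc(cc2s1)Cl)=O.[CH3:4]>>S(=O)(N1CC(N(CC1)C[C:2]1=[CH:7][C:8]2[C@@H:3]([CH3:4])NC=CC2=N1)=O)(c1cc2ncc(cc2s1)Cl)=O`.

The step is an addition of a small carbon radical to a ring carbon of a six-membered aromatic ring.

The labels locate the event. C3 carries a hydrogen in the six-membered ring and is bonded to C8 and to the ring nitrogen that bears hydrogen, while C4 is the methyl carbon. The fused ring system is joined through a methylene group at C2 to a nitrogen of a piperazinone, and the other nitrogen of that ring carries a sulfonyl group on a chlorinated bicyclic ring system. One bond forms, C3-C4, and none breaks as drawn. In the product C3 carries the methyl group and a hydrogen, and C8 is drawn with the unpaired electron.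

The forecaster reasoned that the substrate was a less stable tautomer with a quinoid pi system. It thought that addition at C3 would leave the unpaired electron delocalised from C8 over the five-membered imine ring. The forecaster concluded that the transition state should be early. The forecaster argued that the small methyl radical would need little activation, and it expected this pi system to bring the electronic barrier below that for addition to benzene. The forecaster assumed that the distant piperazinone and sulfonyl groups would have little direct effect. It expected the loss of translational and rotational entropy at the standard state to supply the bulk of the free energy barrier. It also expected the forming C3-C4 bond to be long at the saddle point, slightly longer than for methyl addition to benzene.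

Turning to the energies of the step, the scale is gas-phase free energy (298 K and 1 atm, Grimme's treatment of low modes), from the separated molecules.

The source of both geometries and energies is OrbMol v2 (a neural network potential).

This addition carries a barrier of 17.5 kcal/mol; the blind guess of 12.5 kcal/mol for the barrier turned out 5.0 kcal/mol too low. The overall step has a reaction energy of -18.9 kcal/mol, between the isolated, relaxed molecules of both sides. The barrier is that of a single starting conformer.

The geometry comes next, with three ring bonds. The substrate shows C8-C3 of length 1.36 Å at the start of the path, C7-C8 at 1.42 Å at the reactant end and C2-C7 at 1.37 Å at the reactant end. The radical product shows a C8-C3 distance of 1.50 Å at the path's product end, C7-C8 at 1.36 Å in the path's last minimum and C2-C7 at 1.44 Å at the path's end. Its new bond appears as C3-C4 at 1.53 Å in the path's last minimum. The saddle point between these two pictures has C8-C3 at 1.39 Å at the transition state, C7-C8 at 1.41 Å in the transition structure and C2-C7 at 1.38 Å in the transition structure. For the new bond, the same structure has C3-C4 measuring 2.29 Å at the transition state, and the forecast of 2.33 Å for C3-C4 turned out 0.04 Å too long. The potential approximates ωB97M-V in def2-TZVPD. A shift fitted to DFT on steps of this kind raised the energy of the separated reactants by four tenths of a kcal/mol.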